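Start with what sits around the reacting atoms in `C/[CH:3]=[CH:1]/[CH2:5][SiH2:8]C1CC1`. C3 is an alkene carbon that carries a methyl group and one hydrogen. C1, its partner in the double bond, carries one hydrogen and the methylene carbon C5. C5 carries two hydrogens and is bonded to Si8. Si8 carries two hydrogens and a cyclopropyl group. Read along the chain, the reactant runs methyl group, C3, C1, C5, Si8, cyclopropyl group. The methyl group on C3 and the carbon C5 on C1 stand on opposite sides of the double bond, which makes this a trans alkene as drawn. The product drawn is `C[C@H:3]([CH:1]=[CH2:5])[SiH2:8]C1CC1`. The step drawn here, read from left to right, is a 1,3-silyl shift of an allylsilane.

The cyclopropyl group is a ring of three carbons, and it is drawn alike on both sides of the arrow. The methyl carbon and the ring carbons carry no labels, and none of their bonds is marked as changing.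

The changes lie among the four labelled atoms C3, C1, C5 and Si8. Si8-C5 breaks, and Si8-C3 forms. C1-C3 drops to a single bond, and C5-C1 rises to a double bond. Reactant and product are isomers, with one molecule on each side of the arrow.

New in the product is a terminal vinyl group built from C1 and C5, with C5 as its methylene end. C3 now bears Si8, the vinyl group, the methyl group and one hydrogen. These are four different groups, so C3 is a stereocentre, drawn here as one mirror form. The reactant has no such centre.

B3LYP-D3(BJ)/def2-SVP, gas phase, for energies, geometries and harmonic frequencies alike; in this class one molecule passes through the saddle point, and both barriers count from the reactant at its lowest located minimum. Added here is the change in zero-point energy, the energy that a molecule's vibrations keep even at absolute zero. This reaction's barrier: 48.1 kcal/mol in electronic energy, 47.1 kcal/mol with zero-point energy; the correction is -1.0 kcal/mol. In the 145 reactions counted for this class the median correction is -1.1 kcal/mol, four in five from -1.3 kcal/mol to -0.9 kcal/mol. Among these reactions a correction of -1.1 kcal/mol brought the electronic barrier to the one with zero-point energy, within a margin of 0.2 kcal/mol, in at least four cases in five. 48.1 kcal/mol less 1.1 kcal/mol leaves 47.0 kcal/mol; computed: 47.1 kcal/mol; the gap, 0.1 kcal/mol, lies inside the margin.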